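Which bonds have to be made and broken in the step `CC(=O)Oc1ccc(-[c:2]2[n:7][s:4][c:1](=O)[o:3]2)s1>>CC(=O)Oc1ccc([C:2]#[N+:7][S-:4])s1.O=[C:1]=[O:3]`, and what are the molecules on its two sides?

The step drawn here, read from left to right, is a loss of carbon dioxide from a 1,3,4-oxathiazol-2-one to a nitrile sulfide.

Two bonds have to break, C2-O3 and S4-C1, and no pair of atoms that stands apart on the left is joined on the right. C2-N7 rises to a triple bond, and C1-O3 rises to a double bond.

The reactant `CC(=O)Oc1ccc(-[c:2]2[n:7][s:4][c:1](=O)[o:3]2)s1` is a thiophene with two substituents, one on each of the two ring carbons bonded to the thiophene sulfur. One is an acetate ester group, joined to the thiophene through its single-bonded oxygen. The other is the five-membered ring of C2, N7, S4, C1 and O3, joined through C2. In that ring, C2 carries the thiophene carbon and is bonded to N7 and O3; S4 stands between N7 and C1; and C1 is bonded to O3 and to an exocyclic carbonyl oxygen. The reactant carries no formal charges.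

Two molecules stand on the right. The organic product `CC(=O)Oc1ccc([C:2]#[N+:7][S-:4])s1` is the nitrile sulfide, in which the substituted thiophene ends in a chain of C2, N7 and S4. C2 has two partners, the thiophene carbon and N7. N7 bears a formal positive charge. S4 is the terminal atom, with N7 as its one partner, and bears a formal negative charge. The other product, `O=[C:1]=[O:3]`, is carbon dioxide, made up of C1, O3 and the former carbonyl oxygen, with C1 double-bonded to each oxygen.

Both levels are run on one set of geometries, from B3LYP-D3(BJ)/def2-SVP; the energies are electronic, in the gas phase; each reaction energy is taken between the separate, relaxed molecules of the two sides.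

From B3LYP-D3(BJ)/def2-SVP to B3LYP-D3(BJ)/def2-TZVP this step's reaction energy goes from 13.3 kcal/mol to 11.0 kcal/mol: the reaction energy shifts by -2.3 kcal/mol.

Among the 261 steps counted for this class, the median shift is -2.9 kcal/mol, with eight of ten between -3.2 kcal/mol and -2.2 kcal/mol; among those counted, this step lies inside that span.

For a further step in this class, the class's rule gives that step's reaction energy at B3LYP-D3(BJ)/def2-TZVP as the one at B3LYP-D3(BJ)/def2-SVP less 2.9 kcal/mol, usually to within 0.7 kcal/mol, that span's farthest reach from its median; that margin is on the change of level alone.

On this step: 13.3 kcal/mol less 2.9 kcal/mol gives 10.4 kcal/mol, against 11.0 kcal/mol at B3LYP-D3(BJ)/def2-TZVP, 0.6 kcal/mol away, inside the margin.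

How often such an estimate holds was counted on some computed cases of the class; for further cases it may hold less often.

B3LYP-D3(BJ)/def2-TZVP puts this step's reaction energy too low: on the same geometries ωB97M-V/def2-TZVP gives +21.9 kcal/mol.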